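Which bonds have to be made and broken in `C[C:9](N)=[CH2:5].C[NH:8][CH:1]=O>>C[C@:9](N)([CH2:5][CH:1]=O)[NH:8]C`? C1-C5 forms, N8-C9 forms and N8-C1 breaks. The steps classed with this one are steps that start from two molecules, taken from a public data set and computed anew; they share one pattern of bonds with it: a carbon-carbon bond forms, a carbon-nitrogen bond forms, a carbon-nitrogen bond breaks and a carbon-carbon double bond becomes a single bond. The sorting looks at the changing bonds and at which of them share an atom, at nothing beyond in the molecules; the members hold up to 10 non-hydrogen atoms. What are you looking at on the left? The first molecule is a propene with an amino group: C9 carries that amino group and a methyl group, and a double bond joins it to C5, a methylene end. The second is a formamide with a methyl group on nitrogen: N8 carries that methyl group and one hydrogen, and its bond to C1 is the amide bond, while C1 carries a hydrogen and a doubly bonded oxygen. Which atoms meet, then? You take the two ends of the double bond, C5 and C9, and the two ends of the amide bond, C1 and N8; at the saddle point these reacting atoms form a ring of four atoms. C9-C5 drops to a single bond. What is new in the product? C9 now bears four groups, the methyl, the amino group, the methylamino nitrogen N8 and the methylene C5, and you find it drawn as a stereocentre. C5 now links C9 to C1, which is an aldehyde carbon. Geometries from B3LYP-D3(BJ)/def2-SVP; on them electronic energies in the gas phase, barriers from the separated molecules. -1.5 kcal/mol: by so much this step's barrier moves from M06-2X/def2-TZVP, 44.9 kcal/mol, to ωB97M-V/def2-TZVP, 43.4 kcal/mol. Its class, 217 steps computed alike, has a median of -0.9 kcal/mol for that change, with eight of ten from -2.0 kcal/mol to +0.2 kcal/mol: this step lies inside that span. Here the allowance outweighs the class's median move, -0.9 kcal/mol; the barrier at ωB97M-V/def2-TZVP of a next step computed alike is estimated by its barrier at M06-2X/def2-TZVP with the class's median added, give or take 1.1 kcal/mol: it held in eight of ten or more of these steps. This step's own barriers, 44.9 kcal/mol at M06-2X/def2-TZVP and 43.4 kcal/mol at ωB97M-V/def2-TZVP, differ by 1.5 kcal/mol; once the median is added the distance is 0.6 kcal/mol (the sum: 44.0 kcal/mol): within the allowance. This step is one of the 217 steps counted.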